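Two bonds have to be made in this step, and the reaction as drawn names them: `CC[CH:2]=[N+:7]=[N-:4].C[C:1]#[C:5]c1cccnc1>>CC[C@@H:2]1[N:7]=[N:4][C:5](c2cccnc2)=[C:1]1C`. C2-C1 forms, and N4-C5 forms. The three-atom chain C2, N7, N4 carries an ethyl group on C2. The partner across from it is an alkyne whose C1 carries a methyl group and whose C5 carries the pyridine ring. Neither of the drawn sides shows a bond broken outright. C2-N7 drops to a single bond, and C1-C5 drops from a triple to a double bond. The product holds a five-membered ring made of C2, N7, N4, C5 and C1.

As drawn, from left to right, this step is a 1,3-dipolar cycloaddition of a diazo compound to an alkyne.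

At the saddle point the reacting atoms form a ring of five atoms. That saddle point and the minima on both sides were optimised at B3LYP-D3(BJ)/def2-SVP, and every other level in this discussion is a single point on those geometries. Two questions stay open. How high is the barrier at each level? And which way, and how far, does each other level shift it from the level of the geometry?

Here the level is B3LYP-D3(BJ)/def2-SVP in the gas phase, energies are told in electronic energy and a barrier is measured from the separated molecules, save where something else is named.

A change of basis set alone comes up for inspection at the start: with B3LYP-D3(BJ)/def2-SVP as the reference, B3LYP-D3(BJ)/6-31G(d)//B3LYP-D3(BJ)/def2-SVP gives a barrier, counted from the separated molecules, that is 1.4 kcal/mol lower, in electronic energy in the gas phase.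

A change of functional on the basis set of the geometry is the next case: with B3LYP-D3(BJ)/def2-SVP as the reference, PBE0-D3(BJ)/def2-SVP//B3LYP-D3(BJ)/def2-SVP moves the barrier, counted from the separated molecules, by no more than 0.5 kcal/mol, in electronic energy in the gas phase: the two values count as about the same.

Two levels remain that differ from the reference in functional and in basis set alike. For the one of them, with B3LYP-D3(BJ)/def2-SVP as the reference, M06-2X/def2-TZVP//B3LYP-D3(BJ)/def2-SVP gives a barrier, counted from the separated molecules, that is 5.2 kcal/mol higher, in electronic energy in the gas phase. For the other, with B3LYP-D3(BJ)/def2-SVP as the reference, ωB97M-V/def2-TZVP//B3LYP-D3(BJ)/def2-SVP gives a barrier, counted from the separated molecules, that is 3.4 kcal/mol higher, in electronic energy in the gas phase.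

Now the barriers themselves, in the same sequence. The starting entry is a 12.8 kcal/mol barrier above the separated molecules, in electronic energy at B3LYP-D3(BJ)/def2-SVP in the gas phase. The first single point yields an 11.4 kcal/mol barrier above the separated molecules, in electronic energy at B3LYP-D3(BJ)/6-31G(d)//B3LYP-D3(BJ)/def2-SVP in the gas phase. The second one gives a 12.3 kcal/mol barrier above the separated molecules, in electronic energy at PBE0-D3(BJ)/def2-SVP//B3LYP-D3(BJ)/def2-SVP in the gas phase. In the third case the calculation arrives at an 18.0 kcal/mol barrier above the separated molecules, in electronic energy at M06-2X/def2-TZVP//B3LYP-D3(BJ)/def2-SVP in the gas phase. The fourth case closes the series with a 16.2 kcal/mol barrier above the separated molecules, in electronic energy at ωB97M-V/def2-TZVP//B3LYP-D3(BJ)/def2-SVP in the gas phase.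

The other end of the step poses its own question: how much energy separates the two sides of the reaction as drawn? The starting entry here is a reaction energy of -55.0 kcal/mol between the separate, relaxed molecules of the two sides, in electronic energy at B3LYP-D3(BJ)/def2-SVP in the gas phase. The first single point yields a reaction energy of -58.1 kcal/mol between the separate, relaxed molecules of the two sides, in electronic energy at B3LYP-D3(BJ)/6-31G(d)//B3LYP-D3(BJ)/def2-SVP in the gas phase. The second one gives a reaction energy of -63.4 kcal/mol between the separate, relaxed molecules of the two sides, in electronic energy at PBE0-D3(BJ)/def2-SVP//B3LYP-D3(BJ)/def2-SVP in the gas phase. In the third case the computed value is a reaction energy of -52.5 kcal/mol between the separate, relaxed molecules of the two sides, in electronic energy at M06-2X/def2-TZVP//B3LYP-D3(BJ)/def2-SVP in the gas phase. The fourth case closes the series with a reaction energy of -57.9 kcal/mol between the separate, relaxed molecules of the two sides, in electronic energy at ωB97M-V/def2-TZVP//B3LYP-D3(BJ)/def2-SVP in the gas phase.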